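Let us begin with what the drawing hands us. On the left stands `[CH2:4]=[CH:5][C:8](=[CH2:7])C`, a chain of four carbons running C7, C8, C5, C4, with a methyl group on C8 and methylene ends at C7 and C4. Beside it stands `[O:2]=[CH:6]Cc1cccnc1`, whose carbonyl carbon C6 carries one hydrogen and a methylene group linked to a pyridine ring, and O2 is the carbonyl oxygen. We write the whole step with its labels: `C[C:8]([CH:5]=[CH2:4])=[CH2:7].c1cncc(C[CH:6]=[O:2])c1>>C[C:8]1=[CH:5][CH2:4][C@H:6](Cc2cccnc2)[O:2][CH2:7]1`.

As drawn, from left to right, this step is a hetero-Diels-Alder reaction of a diene with a heterodienophile.

Two new bonds have to appear: C4-C6 forms and C7-O2 forms, which closes a six-membered ring. In that ring C5-C8 rises to a double bond, while C4-C5, C8-C7 and C6-O2 each drop to a single bond. At the transition state the reacting atoms form a ring of six atoms, and the arrangement is exo.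

How hard should this be? The forecaster reasoned that the pyridylmethyl group would be neither a strong acceptor nor a donor at the carbonyl. The forecaster assumed that no Lewis acid would assist. It concluded that the step should be sluggish and that its barrier should exceed that of an all-carbon case with an activated alkene. For the energy of the step, the forecaster thought that two pi bonds would be traded for two sigma bonds. It reasoned that the strong carbonyl pi bond would leave this step less exothermic than an all-carbon counterpart. It expected a downhill step.

Now we turn to the calculation. What follows is electronic energy at ωB97M-V/def2-TZVP on geometries from B3LYP-D3(BJ)/def2-SVP in the gas phase, with each barrier counted from the separated molecules, wherever nothing else is named. For our saddle point we get a barrier of 25.9 kcal/mol in electronic energy above the separated molecules at ωB97M-V/def2-TZVP//B3LYP-D3(BJ)/def2-SVP in the gas phase. Concerning the climb, the blind forecast of 31.0 kcal/mol for the barrier in electronic energy above the separated molecules at ωB97M-V/def2-TZVP//B3LYP-D3(BJ)/def2-SVP in the gas phase came out 5.1 kcal/mol too high.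

Two partners offer two starting points for the count: the separated molecules and the complex they form. Taking the complex, we arrive at a barrier of 29.1 kcal/mol in electronic energy above the complex of the two partners at ωB97M-V/def2-TZVP//B3LYP-D3(BJ)/def2-SVP in the gas phase. We can gauge the distance between the two zeros as well: counted from the complex of the two partners the barrier in electronic energy at B3LYP-D3(BJ)/def2-SVP in the gas phase is 5.0 kcal/mol higher than counted from the separated molecules. The depth of the complex is no sharp number here: in a double-zeta basis close partners borrow each other's basis functions, and that lowers both the complex and the transition state by a few kcal/mol against the separated molecules.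

Next we keep the structures and change only the method. One set of structures, the saddle point and the minima on both sides as optimised at B3LYP-D3(BJ)/def2-SVP, gives a barrier in electronic energy above the separated molecules in the gas phase of 19.5 kcal/mol at B3LYP-D3(BJ)/def2-SVP, 24.7 kcal/mol at M06-2X/6-311+G(d,p), 22.0 kcal/mol at M06-2X/6-31G(d), 23.1 kcal/mol at ωB97X-D/def2-SVP and 25.9 kcal/mol at ωB97M-V/def2-TZVP. We take the shifts one at a time. With B3LYP-D3(BJ)/def2-SVP as the reference, M06-2X/6-31G(d)//B3LYP-D3(BJ)/def2-SVP gives a barrier, counted from the separated molecules, that is 2.5 kcal/mol higher, in electronic energy in the gas phase. Next, with B3LYP-D3(BJ)/def2-SVP as the reference, ωB97X-D/def2-SVP//B3LYP-D3(BJ)/def2-SVP gives a barrier, counted from the separated molecules, that is 3.6 kcal/mol higher, in electronic energy in the gas phase. Then, with B3LYP-D3(BJ)/def2-SVP as the reference, M06-2X/6-311+G(d,p)//B3LYP-D3(BJ)/def2-SVP gives a barrier, counted from the separated molecules, that is 5.2 kcal/mol higher, in electronic energy in the gas phase.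

Last comes the surrounding medium. The barrier, counted from the separated molecules, rises by 2.5 kcal/mol on the way from the gas phase into a conductor-like polarizable continuum model of acetonitrile, at B3LYP-D3(BJ)/def2-SVP, in electronic energy, and the barrier, counted from the separated molecules, rises by 2.3 kcal/mol on the way from the gas phase into the SMD (solvation model based on density) continuum model of acetonitrile, at B3LYP-D3(BJ)/def2-SVP, in electronic energy. On the board beside these we write the other pair: the barrier, counted from the separated molecules, rises by 1.3 kcal/mol on the way from the gas phase into a conductor-like polarizable continuum model of toluene, at B3LYP-D3(BJ)/def2-SVP, in electronic energy, and the barrier, counted from the separated molecules, rises by 1.3 kcal/mol on the way from the gas phase into the SMD (solvation model based on density) continuum model of toluene, at B3LYP-D3(BJ)/def2-SVP, in electronic energy.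

Now to where the step leads. The path ends with a reaction energy of -26.2 kcal/mol in electronic energy between the minima at the two ends of the path at ωB97M-V/def2-TZVP//B3LYP-D3(BJ)/def2-SVP in the gas phase. The geometry's own method gives a reaction energy of -24.5 kcal/mol in electronic energy between the minima at the two ends of the path at B3LYP-D3(BJ)/def2-SVP in the gas phase. We also note a reaction energy of -29.7 kcal/mol in electronic energy between the separate, relaxed molecules of the two sides at ωB97M-V/def2-TZVP//B3LYP-D3(BJ)/def2-SVP in the gas phase. The blind forecast of -20.0 kcal/mol for the reaction energy in electronic energy between the separate, relaxed molecules of the two sides at ωB97M-V/def2-TZVP//B3LYP-D3(BJ)/def2-SVP in the gas phase came out 9.7 kcal/mol too high.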